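On the board we have `c1(ccc(-c2c(Oc3ccc(OCCNC([C:6](C)=[CH2:1])=O)cc3)c3c(s2)cc(O)cc3)cc1)F.C1CC[CH:5]CC1>>c1(c(Oc2ccc(OCCNC(=O)[C:6](C)[CH2:1][CH:5]3CCCCC3)cc2)c2c(cc(O)cc2)s1)-c1ccc(F)cc1`. C1 is a methylene end, doubly bonded to C6. C6 carries a methyl group and the amide carbonyl, and the amide nitrogen bears a two-carbon chain out to an aryl ether. C5 is the radical carbon of the cyclohexyl radical. One bond forms, C1-C5, and C1-C6 becomes a single bond, with the radical on C6 in the product.

What happens here is an attack of a carbon radical on the methylene carbon of an alkene that bears a carbonyl group.

What should we make of this from the structures? The forecaster pictured the cyclohexyl radical as nucleophilic and the alkene as electron-poor. It reasoned that the amide should be a weaker acceptor than an ester, and that the methyl group should weaken the polar match, though it should help the new radical on C6. The forecaster assumed that dispersion might hold the radical against the large substrate. It reasoned that part of this binding should be lost at the reactive geometry, and that the loss would add to the barrier. The forecaster also reasoned that trading a pi bond for a sigma bond should give an early transition state. Such a transition state should leave the forming C1-C5 bond long.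

How long is the forming bond at the transition state? We find C1-C5 of length 2.33 Å at the saddle. The forecast of 2.30 Å for C1-C5 came out 0.03 Å too short. We now write up the alkene bond in three pictures: a C1-C6 distance of 1.33 Å at the start of the path, a C1-C6 distance of 1.35 Å in the transition structure and a C1-C6 distance of 1.49 Å at the path's end.

How high does the barrier lie? Values are gas-phase electronic energy, measured from the complex of the two partners. The energies and coordinates were obtained with a neural network potential, OrbMol v2. The computation shows a 4.4 kcal/mol barrier. The blind guess of 8.0 kcal/mol for the barrier turned out 3.6 kcal/mol too high. For the product we have a -26.5 kcal/mol reaction energy, from one end of the path to the other. The start is one located arrangement of the partners, in one conformer, which need not be the lowest. The potential mimics ωB97M-V/def2-TZVPD.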